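`C[C:2](=[O:9])[O:3][CH2:4][CH2:8]c1ncco1>>C[C:2]([OH:9])=[O:3].c1coc([CH:8]=[CH2:4])n1`

`CCC[CH2:8][CH2:4][O:3][C:2](C)=[O:9]>>CCC[CH:8]=[CH2:4].C[C:2](=[O:3])[OH:9]`

The pair shown is made of two reactions of a single class: from left to right as drawn, an ester pyrolysis (syn elimination of an acid from a carboxylic or carbonic ester) each time.

The single change between the two structures is the group on C8: an oxazol-2-yl ring in the oxazol-2-yl member, a propyl chain in the propyl member. The left-hand side of each reaction holds one molecule, an acetate ester in which the alkyl oxygen O3 is joined to the methylene carbon C4, with C4 joined to C8 and C8 bearing H8. The right-hand side holds two molecules: acetic acid and an alkene with its double bond between C8 and C4, which is a vinyl group on the oxazole ring in the oxazol-2-yl member and pentene in the propyl member. H8-O9 is new on the right-hand side, while H8-C8 and C4-O3 are gone. C8-C4 rises to a double bond, O3-C2 rises to a double bond, and C2-O9 drops to a single bond, so the carbonyl oxygen of the ester, O9, ends as the hydroxyl oxygen of the acid. The changed group sits directly on C8, an atom whose bonds change, on both sides: in the ester C8 links it to H8 and C4, and in the alkene it stands on the double-bonded carbon C8.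

Reactants and products keep their gas-phase structures, and the solvent model is applied to these in a single-point calculation; the reaction energies compared are electronic ones, from the single level B3LYP-D3(BJ)/def2-SVP; one definition serves both members: right-hand side less left-hand side, taken between the separate, relaxed molecules of the two sides; lower means more negative or less positive, and a lower member is named only where the two differ by more than 1.0 kcal/mol. In the gas phase, 17.4 kcal/mol is computed as the reaction energy of the oxazol-2-yl member, 20.1 kcal/mol as that of the propyl member; the two differ by 2.7 kcal/mol, with the oxazol-2-yl member the lower. The oxazol-2-yl member has a reaction energy of 14.8 kcal/mol in a conductor-like polarizable continuum model of acetonitrile, the propyl member one of 17.4 kcal/mol; the oxazol-2-yl member's reaction energy is the lower of the two, by 2.6 kcal/mol. On paper, the propyl member's reaction forwards and the oxazol-2-yl member's backwards add up to an exchange, whose energy is the propyl member's reaction energy less the oxazol-2-yl member's. The shifts from the gas phase to the conductor-like model of acetonitrile are -2.6 kcal/mol (the oxazol-2-yl member) and -2.7 kcal/mol (the propyl member): the difference goes from +2.7 kcal/mol to +2.6 kcal/mol, a change of 0.1 kcal/mol. From 168 reactions of this class 156 pairs were formed and counted: the median sizes are 2.9 kcal/mol for the shift of a reaction energy and 0.3 kcal/mol for the change of a difference; in eight pairs out of ten the change stays at 0.6 kcal/mol or less; 87 pairs can be ranked in the gas phase, and in the conductor-like model of acetonitrile the ranking is unchanged in 75, reversed in none and lost, as too close, in 12; that count includes this pair. If a further pair from the class is to be judged, the difference in the gas phase is kept as the estimate in the conductor-like model of acetonitrile, with 0.6 kcal/mol either way covering eight cases out of ten; the lower member stays the lower in 75 of 87 pairs that can be ranked; single reaction energies are shifted at least twice as much, 2.9 kcal/mol against 0.3 kcal/mol in the median; agreement between the two settings is counted; the accuracy of the continuum model is a separate matter. This pair's own difference changes by 0.1 kcal/mol between the two settings, within the rule's 0.6 kcal/mol; the ranking is the same both times: the oxazol-2-yl member lies lower in the gas phase and in the conductor-like model of acetonitrile.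

How often such an estimate holds was counted on some computed cases of the class; for further cases it may hold less often.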